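`C[Si](C)(C)O/[CH:3]=[CH:9]/[O:4][CH2:5][C:8]#[CH:6]>>C[Si](C)(C)O[C@H:3]([CH:6]=[C:8]=[CH2:5])[CH:9]=[O:4]`

`c1ccc(O/[CH:3]=[CH:9]/[O:4][CH2:5][C:8]#[CH:6])cc1>>c1ccc(O[C@@H:3]([CH:6]=[C:8]=[CH2:5])[CH:9]=[O:4])cc1`

Taken from left to right as drawn, the one reaction is a propargyl Claisen-type [3,3]-sigmatropic rearrangement to an allene and so is the other.

The single change between the two structures is the group on C3: a trimethylsiloxy group in the trimethylsiloxy member, a phenoxy group in the phenoxy member. On the left-hand side of each reaction stands one open chain: C3 and C9 share a double bond, C9 carries O4, O4 is joined to C5, C5 to C8, and C8 shares a triple bond with the terminal C6. On the right-hand side stands a molecule with an aldehyde and an allene, both attached to C3: C9 and O4 are the carbon and oxygen of the aldehyde group, and C6, C8 and C5 are the three carbons of the allene, with C5 as its methylene end. In both members, the right-hand side has the new bond C3-C6, and O4-C5 is lost. C3-C9 drops to a single bond, C9-O4 rises to a double bond, C5-C8 rises to a double bond, and C8-C6 drops to a double bond. C3 is one end of C3-C6 and of C3-C9, so on each side the changed group sits directly on an atom whose bonds change.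

Two reaction energies within 1.0 kcal/mol of each other are too close to call; otherwise the more negative one is named as the lower; right-hand side less left-hand side, taken between the reactant and the product, each at its lowest located minimum: that is either member's reaction energy; at neither level is a structure relaxed again: reactants and products stand as optimised at B3LYP-D3(BJ)/def2-SVP; the four reaction energies are electronic energies, computed for the gas phase. At B3LYP/def2-SVP, -25.0 kcal/mol is computed as the reaction energy of the trimethylsiloxy member, -22.5 kcal/mol as that of the phenoxy member: the trimethylsiloxy member is lower in reaction energy by 2.5 kcal/mol. For the reaction energy at B3LYP-D3(BJ)/def2-SVP the calculation returns -26.4 kcal/mol for the trimethylsiloxy member and -25.3 kcal/mol for the phenoxy member; the trimethylsiloxy member's reaction energy is the lower of the two, by 1.1 kcal/mol. The phenoxy member's reaction energy less the trimethylsiloxy member's equals the energy of an exchange on paper, in which the phenoxy member's reaction runs forwards and the trimethylsiloxy member's backwards. The step from B3LYP/def2-SVP to B3LYP-D3(BJ)/def2-SVP changes the reaction energy of the trimethylsiloxy member by -1.4 kcal/mol and that of the phenoxy member by -2.8 kcal/mol; with its sign, the difference is +2.5 kcal/mol before and +1.1 kcal/mol after the change, 1.4 kcal/mol apart. For this class the count runs over 79 pairs, which draw on 54 reactions: by size, reaction energies shift by 1.9 kcal/mol in the median and differences change by 0.8 kcal/mol; eight in ten differences change by no more than 1.5 kcal/mol; a lower member can be named at B3LYP/def2-SVP in 72 pairs: at B3LYP-D3(BJ)/def2-SVP the same member is lower in 67, the other in none, and the call is too close in 5; this pair was itself counted. Given a further pair from this class, the difference at B3LYP-D3(BJ)/def2-SVP can be put equal to the one at B3LYP/def2-SVP, a rule that is off by 1.5 kcal/mol or less eight times out of ten; of the 72 ranked pairs the ranking survives in 67; single reaction energies are shifted at least twice as much, 1.9 kcal/mol against 0.8 kcal/mol in the median; whether either level is right in itself, these counts do not say. In this pair the difference changes by 1.4 kcal/mol, within the rule's 1.5 kcal/mol; the ranking is the same both times: the trimethylsiloxy member lies lower at B3LYP/def2-SVP and at B3LYP-D3(BJ)/def2-SVP.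

How often such an estimate holds was counted on some computed cases of the class; for further cases it may hold less often.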